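Which of the two new bonds of this step is the longer at the transition state, and how high is the barrier that the reactants face?

The step as drawn is `O(C(=O)[C@@H]1CCC(=O)N1)C[C:2]#[CH:4].c1(ccc(F)cc1)C[N:6]=[N+:8]=[N-:7]>>[n:7]1[c:2](COC([C@@H]2CCC(N2)=O)=O)[cH:4][n:6]([n:8]1)Cc1ccc(F)cc1`.

The drawing shows a cycloaddition of an azide to a terminal alkyne that gives the 1,4-triazole.

Begin with the alkyne of the substrate. C4 is the terminal carbon and carries a hydrogen. C2 carries a methylene group, and that methylene links through an oxygen to the ester group on the five-membered lactam ring. The lactam nitrogen and the two carbonyl groups are not among the reacting atoms, and the stereocentre of the lactam ring stays as drawn in the product. In the fluorobenzyl azide, N6 carries the benzylic methylene, N8 is the central nitrogen with the formal positive charge, and N7 is the terminal nitrogen with the formal negative charge. The fluorine stands on the benzene ring, opposite the benzylic carbon.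

Two bonds form, C4-N6 and C2-N7, and none breaks. The atoms C2, C4, N6, N8 and N7 make up the new ring of the product. In the product, C4-C2, N6-N8 and N8-N7 are bonds of that ring.

Bond orders (Wiberg) and charges come from GFN2-xTB.

Three questions are open. How long are C4-N6 and C2-N7 at the transition state? What bond orders do the new bonds and the bonds of the alkyne and the azide have there? Which partner gives up charge?

Two questions on energy remain: how large is the barrier, and where does the step finish?

The source of both geometries and energies is OrbMol v2, a neural network potential. The potential aims to copy ωB97M-V/def2-TZVPD. Energies and geometries both include a correction from a small network taught on like steps at the potential's target DFT level.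

C2-N7 in the transition structure, 2.22 Å, is longer than C4-N6, 2.07 Å. The new bonds have a bond order of 0.29 for C4-N6 at the saddle and a bond order of 0.25 for C2-N7. Within the alkyne, the computation gives a bond order of 2.57 for C4-C2. Within the azide stand a bond order of 1.47 for N6-N8 and a bond order of 2.11 for N8-N7. Between the partners, the fluorobenzyl azide has given up electron density at the saddle point, and the substrate has taken up electron density at the transition state. In the product, the new bonds show C4-N6 measuring 1.34 Å at the product end and a C2-N7 distance of 1.36 Å at the end of the path.

Gas-phase electronic energy is meant, measured from the partners' complex.

The calculation arrives at a 23.1 kcal/mol barrier. For the whole step it has a reaction energy that comes to -73.6 kcal/mol from start to end of the path. The barrier is counted from one arrangement and conformer of the partners, and a lower one is not ruled out.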